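What could the forecaster see? It saw the structures, the bonds that change, the level and the medium. It saw no number from the calculation. I start from the same drawing.

`CCOC(=O)[C@H]1C(=O)C=C(Nc2ccc(N3CC[N:8](CC)CC3)cc2)C[C@H]1c1ccccc1.C=C[CH2:7][Br:4]>>C=C[CH2:7][N+:8]1(CC)CCN(c2ccc(NC3=CC(=O)[C@H](C(=O)OCC)[C@H](c4ccccc4)C3)cc2)CC1.[Br-:4]`

As drawn, from left to right, this step is a displacement of halide from an alkyl halide by a tertiary amine.

I read the structures. N8 sits in a six-membered ring with a second nitrogen, and it carries an ethyl group. The second ring nitrogen is bonded to a benzene ring. That benzene ring is linked through an amino group to a six-membered ring with a ketone, an ester group and a phenyl group. In the allyl bromide, C7 carries Br4 and stands next to the vinyl group. N8-C7 forms. C7-Br4 breaks. In the product, N8 is bonded to four carbons and carries a positive charge, and bromide is an anion.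

Now the forecaster's reasoning. The forecaster reasoned that two neutral partners would become an ion pair. It reasoned that nothing around them would stabilise the growing charge separation. Bromide should be a good leaving group. The vinyl group should help at C7 by overlap of its pi system. N8 should be a fairly basic nitrogen. The forecaster judged the ethyl branch on N8 a cost. It argued that the cost of association would mostly stay out of the count. That would leave mainly the electronic cost of separating charge. From this it guessed a value for the barrier.

The forecaster reasoned that N8 must come close before the ions attract strongly. It expected strong stretching of C7-Br4. It expected N8-C7 to stand short of its final length. It thought the allylic stabilisation would loosen the centre slightly.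

I turn to the calculation. The level is a learned one: OrbMol v2, a neural network potential that copies ωB97M-V/def2-TZVPD; only one starting conformer was followed. Unless something else is named, an energy here is a free energy (low modes after Grimme, 1 atm) from OrbMol v2 in the gas phase and a barrier is counted from the complex of the two partners.

The calculation gives a barrier of 30.7 kcal/mol. The blind forecast of 18.0 kcal/mol for the barrier was 12.7 kcal/mol too low.

Next, the saddle point itself. By bond order is meant the Wiberg bond order from GFN2-xTB, by charge the GFN2-xTB charge, on the potential's geometries. At the saddle point I read an N8-C7 bond order of 0.37 at the transition state beside a C7-Br4 bond order of 0.43.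

Now C7-Br4. On the reactant side I find a C7-Br4 distance of 1.96 Å at the reactant end of the path. At the saddle point this bond shows a C7-Br4 distance of 2.58 Å at the transition state. The forecast of 2.50 Å for C7-Br4 was 0.08 Å too short, which counts as a hit.

Then N8-C7. On the product side I find an N8-C7 distance of 1.52 Å at the product end of the path. At the saddle point this bond shows an N8-C7 distance of 1.96 Å at the transition state. The forecast of 2.10 Å for N8-C7 was 0.14 Å too long, which counts as a hit.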